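What can be read off the drawn structures? The reactant `[H]/N=[C:8]1\C[CH:5]1[CH:4](C)[C:7](N)=O` holds a three-membered carbon ring. One ring carbon, C8, carries a double bond to an imine nitrogen that lies outside the ring. A second ring carbon, C5, carries a side chain that begins at C4. On C4 sit a methyl group and C7, and C7 is the carbonyl carbon of a primary amide. The third ring carbon is a methylene group that takes no part in the bond changes.

Which bonds differ between the two drawings? The product is `[H]/N=[C:8](\C/[CH:5]=[CH:4]\C)[C:7](N)=O`, an open chain. C7-C4 breaks and C8-C5 breaks. C7-C8 forms, so the amide group stands on the imine carbon in the product. C5-C4 rises to a double bond. The four reacting atoms C4, C5, C8 and C7 make up a ring of four at the saddle point.

What would one expect from the structures alone? The forecaster pictured the amide carbon shifting from one end of a three-carbon chain to the other while the small ring opens. It reasoned that the carbonyl group could stabilise a bridging arrangement of the migrating carbon, and that this should make the shift cheaper than that of a plain alkyl group. The forecaster thought that the imine nitrogen would make C8 a receptive place for the incoming carbon. It also reasoned that loosening two single bonds at once should keep the barrier above that of ordinary ring openings of larger rings.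

Which of the two breaking bonds did the forecaster put further along? The forecaster expected the ring bond C8-C5 to be the more advanced one, because opening the small ring should drive it and, the forecaster mistakenly thought, should create an allylic frame onto which C7 slides; in fact C8 ends up homoallylic, with the methylene group between it and the new double bond. The forecaster thought that C7-C4 would keep part of its bonding while C7 bridges toward C8, and that its stretch should be the smaller one.

How long are the three bonds at the saddle point? The calculation gives lengths of 2.13 Å for C7-C4 and 1.57 Å for C8-C5 and 1.94 Å for C7-C8 at the transition state. On the bond from the amide carbon to C4: the forecast of 2.15 Å for C7-C4 came out 0.02 Å too long, which counts as a hit. On the ring bond: the forecast of 2.25 Å for C8-C5 came out 0.68 Å too long.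

How far has each bond changed there? A word on the measure comes in front of the values: the bond orders are of Wiberg's kind, in the IAO basis and the charges are IAO charges, at B3LYP-D3(BJ)/def2-SVP on the data set's geometries. On the two breaking bonds: C7-C4 has made 61% of its change in bond order at the transition state, and C8-C5 has made 23% of its change in bond order. The comparison between them is plain: the blind forecast that C8-C5 would be further along than C7-C4 at the transition state does not hold: at the transition state, C8-C5 is less advanced than C7-C4. For the new bond, C7-C8 has made 46% of its change in bond order at the transition state. For the fourth changing bond the calculation gives a C5-C4 bond order of 1.11.

Where does the saddle point stand between the two sides? The calculation finds that on average the three forming and breaking bonds stand at 44% of their change in bond order, and the saddle point is central.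

How is the charge spread over the four reacting atoms? The calculation puts 0.36 e on C7 at the transition state and 0.16 e on C8. The other two reacting carbons carry -0.17 e on C5 and -0.08 e on C4.

How high is the barrier? The convention has to be set down beforehand: barriers are counted from the reactant as the data set optimised it on its own; unless something else is named they are given in electronic energy, in the gas phase, at B3LYP-D3/TZVP. The RGD1 data set reports no path followed from this saddle point at a DFT level; it assigned the saddle point to this reaction with a trained classifier; the energies, at B3LYP-D3/TZVP, are the set's own, and the bond orders and charges are ours, at B3LYP-D3(BJ)/def2-SVP on the set's geometries. The data set lists this step in the opposite direction: the side told here as the reactant is the one that it lists as the product, and the barrier told here is counted from the data set's own energies of the saddle point and of that side. For this step the calculation gives a barrier of 74.4 kcal/mol in electronic energy at B3LYP-D3/TZVP in the gas phase (above the reactant as the data set optimised it on its own). On the height: the blind forecast of 36.0 kcal/mol for the barrier in electronic energy at B3LYP-D3/TZVP in the gas phase (above the reactant as the data set optimised it on its own) came out 38.4 kcal/mol too low.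

How do the two sides compare in energy? The calculation gives a reaction energy of -21.3 kcal/mol in electronic energy at B3LYP-D3/TZVP in the gas phase (between the molecules of the two sides, each as the data set optimised it on its own).

And the way back? For closing the ring again the calculation gives a reverse barrier in electronic energy at B3LYP-D3/TZVP in the gas phase (above the product as the data set optimised it on its own) that comes to 95.7 kcal/mol.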